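Start with what you can read off the drawing, the groups on and next to the reacting atoms: `N#Cc1ccc([C:4](=[CH2:5])/[CH:6]=[CH:7]\[CH3:2])cc1>>N#Cc1ccc(/[C:4]([CH3:5])=[CH:6]/[CH:7]=[CH2:2])cc1`. As drawn, from left to right, this step is a [1,5]-sigmatropic hydrogen shift.

What is the reactant? It holds a chain of five carbons, in the order C5, C4, C6, C7, C2, with double bonds at C4-C5 and C6-C7. What sits at the two ends of that chain? C5 is a bare methylene end, bearing two hydrogens and nothing else. C2 is a methyl group, and one of its three hydrogens is named H2. Next to C5 stands C4, which bears no hydrogen and carries the one substituent of the chain: a benzene ring with a cyano group para to C4. The cyano group sits on none of the reacting atoms. C6 and C7 bear one hydrogen each, and the C6-C7 double bond is drawn cis, with C4 and C2 on the same side.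

Which bonds must change? H2 leaves C2 and arrives at C5: the H2-C2 bond breaks and the H2-C5 bond forms. No other bond forms or breaks. The remaining changes lie along the carbon chain. C2-C7 rises to a double bond and C6-C4 rises to a double bond, while C7-C6 drops to a single bond and C4-C5 drops to a single bond.

What is new in the product? C5 is now a methyl group on C4, C4 bears a double bond to C6 with the benzene ring drawn trans to C7, and C2 is a methylene end.

Counted from the reactant at its lowest located minimum: electronic energies, gas phase, geometries from B3LYP-D3(BJ)/def2-SVP throughout. This step's barrier is 36.4 kcal/mol at M06-2X/def2-TZVP and 36.8 kcal/mol at ωB97M-V/def2-TZVP: it moves by +0.4 kcal/mol. In its class, 502 steps computed alike, the same change comes to +0.2 kcal/mol in the median and to between -0.4 kcal/mol and +1.0 kcal/mol in eight of ten: this step lies inside that span. The class's median move, +0.2 kcal/mol, is small: what counts on a next step of this class computed alike is the allowance: the barrier at M06-2X/def2-TZVP with the median added came within 0.8 kcal/mol of the barrier at ωB97M-V/def2-TZVP in eight of ten or more of these steps. Tried on this step: 36.6 kcal/mol expected, 36.8 kcal/mol found at ωB97M-V/def2-TZVP: off by 0.2 kcal/mol, inside the allowance.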